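`CC(=O)OC[C@H:8]([C:9]#[CH:3])[O:2][S:1]C`

C8 carries a hydrogen, an acetoxymethyl arm that holds the ester group, and O2. Next to it stands C9, the inner carbon of the terminal alkyne that ends at C3. O2 is bonded to S1, and S1 bears a methyl group. The step as drawn is `CC(=O)OC[C@H:8]([C:9]#[CH:3])[O:2][S:1]C>>CC(=O)OC[CH:8]=[C:9]=[CH:3][S@@:1](C)=[O:2]`. As drawn, from left to right, this step is a [2,3]-sigmatropic rearrangement of a propargylic sulfenate to an allenyl sulfoxide. The C3-S1 bond forms and the C8-O2 bond breaks, and the reacting atoms form a ring of five atoms at the transition state. In the drawn product C9-C8 rises to a double bond, C3-C9 drops from a triple to a double bond, and O2-S1 rises to a double bond.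

The forecaster reasoned that the acetoxymethyl arm would slightly disfavor positive character at C8 as the carbon-oxygen bond is released. It expected a barrier a little above that of an unsubstituted parent. It reasoned that a concerted shift would keep this penalty small. The forecaster judged that the small methyl group would leave the sulfur lone pair free to reach C3. An unhindered C3 should help the new bond form. A strong sulfinyl bond and a new carbon-sulfur bond should outweigh the weak bonds given up, so the forecaster expected an exothermic step. The forecaster thought that conjugation of the sulfoxide with the allene would add to this.

For what follows, unless the sentence names something else, read every energy as electronic energy at ωB97M-V/def2-TZVP on geometries from B3LYP-D3(BJ)/def2-SVP in the gas phase and every barrier as measured from the reactant at its lowest located minimum. The calculation finds a barrier that comes to 23.7 kcal/mol above the reactant at its lowest located minimum, in electronic energy at ωB97M-V/def2-TZVP//B3LYP-D3(BJ)/def2-SVP in the gas phase. On the height of this saddle point, the blind forecast of 23.0 kcal/mol for the barrier in electronic energy above the reactant at its lowest located minimum at ωB97M-V/def2-TZVP//B3LYP-D3(BJ)/def2-SVP in the gas phase was 0.7 kcal/mol too low, which counts as a hit.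

The first correction brings a barrier that comes to 22.3 kcal/mol above the reactant at its lowest located minimum, in electronic energy with zero-point energy at ωB97M-V/def2-TZVP//B3LYP-D3(BJ)/def2-SVP in the gas phase. Enthalpy comes next, with a barrier that comes to 22.0 kcal/mol above the reactant at its lowest located minimum, in enthalpy at ωB97M-V/def2-TZVP//B3LYP-D3(BJ)/def2-SVP in the gas phase. The step to free energy yields a barrier that comes to 22.5 kcal/mol above the reactant at its lowest located minimum, in free energy (harmonic, 1 atm) at ωB97M-V/def2-TZVP//B3LYP-D3(BJ)/def2-SVP in the gas phase. A different treatment of the low modes gives a barrier that comes to 22.5 kcal/mol above the reactant at its lowest located minimum, in free energy (low modes after Grimme, 1 atm) at ωB97M-V/def2-TZVP//B3LYP-D3(BJ)/def2-SVP in the gas phase. The standard state of a free energy for a dissolved species is the reference concentration at which that free energy is stated, a molar one in place of a gas pressure. On the molar footing the harmonic treatment has a barrier that comes to 22.5 kcal/mol above the reactant at its lowest located minimum, in free energy (harmonic, 1 M) at ωB97M-V/def2-TZVP//B3LYP-D3(BJ)/def2-SVP in the gas phase. The same footing with the Grimme treatment has a barrier that comes to 22.5 kcal/mol above the reactant at its lowest located minimum, in free energy (low modes after Grimme, 1 M) at ωB97M-V/def2-TZVP//B3LYP-D3(BJ)/def2-SVP in the gas phase.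

The starting point of the count is a question of its own. Back in electronic energy and counted along the path itself, the climb comes out as a barrier that comes to 21.4 kcal/mol above the minimum at the reactant end of the path, in electronic energy at ωB97M-V/def2-TZVP//B3LYP-D3(BJ)/def2-SVP in the gas phase.

The path ends with a -4.2 kcal/mol reaction energy between the minima at the two ends of the path, in electronic energy at ωB97M-V/def2-TZVP//B3LYP-D3(BJ)/def2-SVP in the gas phase. The geometry method has a 6.1 kcal/mol reaction energy between the minima at the two ends of the path, in electronic energy at B3LYP-D3(BJ)/def2-SVP in the gas phase. The full count yields a -3.8 kcal/mol reaction energy between the reactant and the product, each at its lowest located minimum, in electronic energy at ωB97M-V/def2-TZVP//B3LYP-D3(BJ)/def2-SVP in the gas phase. The blind forecast of -20.0 kcal/mol for the reaction energy in electronic energy between the reactant and the product, each at its lowest located minimum at ωB97M-V/def2-TZVP//B3LYP-D3(BJ)/def2-SVP in the gas phase was 16.2 kcal/mol too low.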